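Student: In `Fc1c(F)c(F)c([C:2]2=[CH:4][CH:8]=[CH:6][CH2:7][S:3]2)c(F)c1F>>Fc1c(F)c(F)c([C:2](/[CH:4]=[CH:8]\[CH:6]=[CH2:7])=[S:3])c(F)c1F`, which bonds have to be made and which have to be broken?

Tutor: S3-C7 is the bond that has to be broken, and no two atoms that are unbonded on the left become bonded on the right. The step drawn here, read from left to right, is a six-electron ring opening of a 2H-thiopyran, in which the bond from sulfur to the saturated ring carbon breaks, to an open-chain thiocarbonyl compound with a cis middle double bond.

Let us take the left side slowly. The molecule there holds a six-membered ring with one sulfur atom in it. Walk round that ring from sulfur: S3 is singly bonded to C2, C2 is doubly bonded to C4, C4 is singly bonded to C8, C8 is doubly bonded to C6, C6 is singly bonded to C7, and C7 closes the ring on S3. The drawing has two double bonds in this ring.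

Now look at what each of those atoms carries. C2 bears a pentafluorophenyl group, a benzene ring with fluorine on all five of its free positions, two ortho, two meta and one para. C4, C8 and C6 each carry one hydrogen. C7 carries two hydrogens, and S3 carries nothing beyond its two ring neighbours.

On the right side the molecule is an open chain of five carbons, running C2, C4, C8, C6, C7, with S3 attached to C2 at one end and C7 as a methylene end at the other. S3-C2 rises to a double bond. C8-C4 and C7-C6 each rise to a double bond. C4-C2 and C6-C8 each drop to a single bond.

A reaction energy is the difference between the reactant and the product, each at its lowest located minimum; one set of geometries, optimised at B3LYP-D3(BJ)/def2-SVP, serves both levels; the comparison is of electronic energies in the gas phase. The reaction energy of this step is 15.5 kcal/mol at B3LYP/def2-SVP, 15.8 kcal/mol at B3LYP-D3(BJ)/def2-SVP: the reaction energy shifts by +0.3 kcal/mol. Within the class, over 290 counted steps, the shift has its median at +2.7 kcal/mol; +1.4 kcal/mol to +4.0 kcal/mol holds eight of ten; this step is among those counted and lies under that span. On a further step of the class, its reaction energy at B3LYP/def2-SVP plus 2.7 kcal/mol stands for the one at B3LYP-D3(BJ)/def2-SVP, give or take 1.3 kcal/mol, as far as that span reaches from the median; it is the shift's spread that the margin measures: how near either level comes to the true value is another matter. On this step: 15.5 kcal/mol plus 2.7 kcal/mol gives 18.2 kcal/mol, against 15.8 kcal/mol at B3LYP-D3(BJ)/def2-SVP, a gap of 2.4 kcal/mol, outside the margin.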